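In `[CH2:6]=[N+:7]=[N-:8].C1CC1[C:1]#[CH:9]>>C1CC1[C:1]1=[CH:9][N:8]=[N:7][CH2:6]1` two bonds have to be made: C6-C1 and N8-C9. No atom leaves, and each new bond joins one end of `[CH2:6]=[N+:7]=[N-:8]` to one end of the triple bond of `[CH:9]#[C:1]C1CC1`. C6-N7 drops to a single bond and C1-C9 drops to a double bond.

N7 stands between C6 and N8 and carries the positive formal charge, N8 carries the negative formal charge, and C6 is the methylene end with its two hydrogens. In the alkyne, C1 bears the cyclopropyl group, a ring of three carbons, and C9 bears one hydrogen. The new ring of `[CH:9]1=[C:1](C2CC2)[CH2:6][N:7]=[N:8]1` has five atoms, in the order C1, C9, N8, N7, C6, and the cyclopropyl group stands on C1 there. N7 and N8 are joined by a double bond on both sides of the arrow as drawn. As drawn, from left to right, this step is a 1,3-dipolar cycloaddition of a diazo compound to an alkyne.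

What is open is how long the two new bonds are along the path, where the transition state lies and how high it stands. Throughout, energies are given in electronic energy at B3LYP-D3(BJ)/def2-SVP in the gas phase and a barrier is counted from the complex of the two partners, unless something else is named. Likewise, bond orders are Wiberg bond orders in the IAO basis and charges are IAO charges.

C6 and C1 are the atoms to watch on one side of the new ring, N8 and C9 on the other. How long are C6-C1 and N8-C9 on the climb? 25% into the stretch of the path in which the bonds change, the electronic energy at B3LYP-D3(BJ)/def2-SVP in the gas phase stands at 18.9 kcal/mol above the complex of the two partners; C6-C1 is 2.32 Å long (bond order 0.23), N8-C9 is 2.39 Å long (0.19).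

Where does the transition state lie? The transition state lies at 31% of the stretch of the path in which the bonds change.

How far have the two forming bonds come there? The two forming bonds have made 27% of their change in bond order at the transition state, on average: by that measure (under 40% early, over 60% late) it is early; where it lies on the way, in per cent of the stretch, is another measure.

How high does the transition state stand? The calculation gives a 19.6 kcal/mol barrier above the complex of the two partners, in electronic energy at B3LYP-D3(BJ)/def2-SVP in the gas phase. Beside that barrier stands a 21.6 kcal/mol barrier above the complex of the two partners, in electronic energy at ωB97M-V/def2-TZVP//B3LYP-D3(BJ)/def2-SVP in the gas phase.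

Along the path the bonds change in one stage.

The same four atoms come back now: C6 with C1, N8 with C9. How long are the two bonds past the transition state? 98% into the stretch of the path in which the bonds change, the electronic energy at B3LYP-D3(BJ)/def2-SVP in the gas phase stands at 39.8 kcal/mol below the complex of the two partners; C6-C1 is 1.52 Å long (bond order 1.00), N8-C9 is 1.57 Å long (1.01).

At 98% of that stretch the path is not yet at its end: the energy there lies 9.9 kcal/mol above the minimum at the product end of the path. For the step as a whole, the calculation finds a reaction energy of -49.7 kcal/mol between the minima at the two ends of the path, in electronic energy at B3LYP-D3(BJ)/def2-SVP in the gas phase.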